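`N#Cc1cc(S(=O)(=O)Nc2nccs2)ccc1[O:8][c:4]1cc(C2CC2)[n:7][n:1]1-[c:9]1[cH:2]c(F)cc[c:6]1[F:5]`

Every bond stays in place on both sides of this step, and each atom keeps its partners throughout. You asked how the ring on N1 gets round, and the answer begins with the drawing: `N#Cc1cc(S(=O)(=O)Nc2nccs2)ccc1[O:8][c:4]1cc(C2CC2)[n:7][n:1]1-[c:9]1[cH:2]c(F)cc[c:6]1[F:5]`. No bond forms or breaks: this is a biaryl-type turn through the plane. The moving part is N1-C9, which ties a pyrazole ring to a benzene ring with two fluorines. The source of structures and energies is OrbMol v2, a neural network potential. The pyrazole also holds a cyclopropyl group, and through O8 it reaches a second benzene ring with a nitrile and a sulfonamide that ends in a thiazole. Now look at the four neighbours of the moving bond. Around N1-C9, C4 bears an ether oxygen, N7 is bare, C6 bears a fluorine and C2 bears a hydrogen. In the flat form C4 lines up with C2, and N7 with C6. The drawing leaves several things open. Do the two rings reach one plane on the way across? How near do the neighbours come as they pass? Does the bond or the angle at C9 give way? What does the crossing cost, and do the two ends sit level? Take the shape first. The angle between the two ring planes reads 2° at the transition state, against about 70° in the form it leaves and about 50° in the form it reaches. At the saddle point the torsion angle C4-N1-C9-C6 comes to -179°. Now the two meeting places. Where C4 passes C2, O8···H2 closes to 2.12 Å in the transition state. Where N7 passes C6, the nearest approach is N7···F5 at 2.58 Å. The potential approximates ωB97M-V/def2-TZVPD. Two last readings finish the geometry. The angle N1-C9-C6 passes from 120° in the form it leaves to 122° at the saddle and to 120° in the form it reaches. N1-C9 runs from 1.42 Å through 1.42 Å at the saddle point to 1.41 Å. Now the energies. Energies are gas-phase electronic energy, counted from the starting minimum, unless noted. The turn carries a 5.6 kcal/mol barrier in electronic energy. A single starting conformer lies behind the barrier. Adding the thermal terms for this same crossing gives a free energy barrier of 6.4 kcal/mol at 298 K (Grimme's treatment of low modes). End minus start comes to 0.9 kcal/mol in electronic energy, and the two count as level. In free energy at 298 K, the end minus the start is 1.3 kcal/mol. One note on the route remains, for anyone tracing the other way round. A second flat form, C4 beside C6, was left out.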